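`COC[C@H:9]1[CH:6]=[CH:4][CH2:2][N:7]=[N:8]1`

How much can one group on one ring carbon change the climb to throwing out a molecule of nitrogen?

Every member of this series is built on the same drawn ring of six atoms: four carbons and two nitrogens, with one double bond between two of the carbons and another between the nitrogens. Going round the ring, the atoms are C9, C6, C4, C2, N7 and N8, and N8 closes back onto C9. Take the methoxymethyl member as the model: `COC[C@H]1C=CCN=N1` goes to the open diene `C=C/C=C\COC` and nitrogen, as in `COC[C@H:9]1[CH:6]=[CH:4][CH2:2][N:7]=[N:8]1>>COC/[CH:9]=[CH:6]\[CH:4]=[CH2:2].[N:7]#[N:8]`. Two bonds break, C9-N8 and C2-N7, and the two nitrogens leave as one molecule. C9-C6 rises to a double bond, C4-C2 rises to a double bond, and C6-C4 drops to a single bond. N7-N8 rises to a triple bond.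

What differs from member to member is the group on C9. That carbon carries one of the two breaking bonds and is joined to C6, and in the diene it is one terminus of the chain. The group therefore stands directly on a reacting atom. As drawn, the twelve members sort into three kinds. In five, the atom attached to C9 is a carbon with nothing but single bonds: methoxymethyl, methyl, cyclopropyl, acetoxymethyl and tert-butyl. Two of these, methoxymethyl and acetoxymethyl, have an oxygen on that attached carbon, and tert-butyl, `CC(C)(C)[C@@H:9]1[CH:6]=[CH:4][CH2:2][N:7]=[N:8]1`, has three methyl groups there. In six, C9 carries a ring of the phenyl, furyl or pyridyl kind: 4-bromophenyl, 4-chlorophenyl, 3-cyanophenyl, 3-furyl, 3-methoxyphenyl and 4-pyridyl. In one, tert-butoxycarbonyl, `CC(C)(C)OC(=O)[C@H:9]1[CH:6]=[CH:4][CH2:2][N:7]=[N:8]1`, a carbonyl carbon sits on C9. Which of these kinds comes with a low barrier, and what else changes along with it?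

Before any energy comes the convention: unless something else is named, an energy here is an electronic energy at ωB97M-V/def2-TZVP on geometries from B3LYP-D3(BJ)/def2-SVP in the gas phase, and a barrier is counted from the reactant at its lowest located minimum.

The first quantity to read is the energy of the whole change, from ring to diene plus nitrogen. Starting from the model ring, the calculation comes to a reaction energy of -34.9 kcal/mol in electronic energy between the separate, relaxed molecules of the two sides at ωB97M-V/def2-TZVP//B3LYP-D3(BJ)/def2-SVP in the gas phase for the methoxymethyl member. A phenyl ring with bromine at its para position comes with a reaction energy of -38.7 kcal/mol in electronic energy between the separate, relaxed molecules of the two sides at ωB97M-V/def2-TZVP//B3LYP-D3(BJ)/def2-SVP in the gas phase for the 4-bromophenyl member. Putting chlorine in place of that bromine gives a reaction energy of -38.6 kcal/mol in electronic energy between the separate, relaxed molecules of the two sides at ωB97M-V/def2-TZVP//B3LYP-D3(BJ)/def2-SVP in the gas phase for the 4-chlorophenyl member. Back among the groups with a single-bonded carbon on C9, the next value is a reaction energy of -37.3 kcal/mol in electronic energy between the separate, relaxed molecules of the two sides at ωB97M-V/def2-TZVP//B3LYP-D3(BJ)/def2-SVP in the gas phase for the methyl member. With a cyano group on the phenyl ring, there is a reaction energy of -38.6 kcal/mol in electronic energy between the separate, relaxed molecules of the two sides at ωB97M-V/def2-TZVP//B3LYP-D3(BJ)/def2-SVP in the gas phase for the 3-cyanophenyl member. The five-membered ring with oxygen in it shows a reaction energy of -39.5 kcal/mol in electronic energy between the separate, relaxed molecules of the two sides at ωB97M-V/def2-TZVP//B3LYP-D3(BJ)/def2-SVP in the gas phase for the 3-furyl member. With the carbonyl carbon straight on C9, the optimised structures give a reaction energy of -39.7 kcal/mol in electronic energy between the separate, relaxed molecules of the two sides at ωB97M-V/def2-TZVP//B3LYP-D3(BJ)/def2-SVP in the gas phase for the tert-butoxycarbonyl member. The three-membered ring on C9 comes with a reaction energy of -38.4 kcal/mol in electronic energy between the separate, relaxed molecules of the two sides at ωB97M-V/def2-TZVP//B3LYP-D3(BJ)/def2-SVP in the gas phase for the cyclopropyl member. A methoxy group on the phenyl ring goes with a reaction energy of -38.3 kcal/mol in electronic energy between the separate, relaxed molecules of the two sides at ωB97M-V/def2-TZVP//B3LYP-D3(BJ)/def2-SVP in the gas phase for the 3-methoxyphenyl member. The six-membered ring with a nitrogen at its para position has a reaction energy of -38.8 kcal/mol in electronic energy between the separate, relaxed molecules of the two sides at ωB97M-V/def2-TZVP//B3LYP-D3(BJ)/def2-SVP in the gas phase for the 4-pyridyl member. The acetate on the carbon next to C9 comes in with a reaction energy of -35.1 kcal/mol in electronic energy between the separate, relaxed molecules of the two sides at ωB97M-V/def2-TZVP//B3LYP-D3(BJ)/def2-SVP in the gas phase for the acetoxymethyl member. The tert-butyl group on C9 gives a reaction energy of -33.8 kcal/mol in electronic energy between the separate, relaxed molecules of the two sides at ωB97M-V/def2-TZVP//B3LYP-D3(BJ)/def2-SVP in the gas phase for the tert-butyl member.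

Now set those twelve values against the barriers. Across the series the barrier in electronic energy above the reactant at its lowest located minimum at ωB97M-V/def2-TZVP//B3LYP-D3(BJ)/def2-SVP in the gas phase goes up as the reaction energy in electronic energy between the separate, relaxed molecules of the two sides at ωB97M-V/def2-TZVP//B3LYP-D3(BJ)/def2-SVP in the gas phase goes up. A line through the 12 members gives the barrier in electronic energy above the reactant at its lowest located minimum at ωB97M-V/def2-TZVP//B3LYP-D3(BJ)/def2-SVP in the gas phase a slope of 1.3 kcal/mol per kcal/mol against the reaction energy in electronic energy between the separate, relaxed molecules of the two sides at ωB97M-V/def2-TZVP//B3LYP-D3(BJ)/def2-SVP in the gas phase, with r squared 0.91 and a scatter of 0.8 kcal/mol.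

A hard test of any line is to leave one member out: where does a line through the other eleven place the tert-butyl member? A line against the reaction energy in electronic energy between the separate, relaxed molecules of the two sides at ωB97M-V/def2-TZVP//B3LYP-D3(BJ)/def2-SVP in the gas phase that was fitted without the tert-butyl member puts the barrier in electronic energy above the reactant at its lowest located minimum at ωB97M-V/def2-TZVP//B3LYP-D3(BJ)/def2-SVP in the gas phase of that member at 19.6 kcal/mol, which came out 1.1 kcal/mol too low.

Now the barriers themselves, group by group. The lowest barriers in electronic energy above the reactant at its lowest located minimum at ωB97M-V/def2-TZVP//B3LYP-D3(BJ)/def2-SVP in the gas phase in the series are about the same: 12.9 kcal/mol for the 3-furyl member, 13.0 kcal/mol for the 4-bromophenyl member, 13.0 kcal/mol for the 4-pyridyl member, 13.0 kcal/mol for the tert-butoxycarbonyl member, 13.1 kcal/mol for the 3-methoxyphenyl member, 13.1 kcal/mol for the 4-chlorophenyl member and 13.3 kcal/mol for the 3-cyanophenyl member. The model ring stands apart from those, with a barrier for the methoxymethyl member of 19.5 kcal/mol in electronic energy above the reactant at its lowest located minimum at ωB97M-V/def2-TZVP//B3LYP-D3(BJ)/def2-SVP in the gas phase. Its plain alkyl relative comes with a barrier for the methyl member of 15.7 kcal/mol in electronic energy above the reactant at its lowest located minimum at ωB97M-V/def2-TZVP//B3LYP-D3(BJ)/def2-SVP in the gas phase. The three-membered ring on C9 has a barrier for the cyclopropyl member of 14.8 kcal/mol in electronic energy above the reactant at its lowest located minimum at ωB97M-V/def2-TZVP//B3LYP-D3(BJ)/def2-SVP in the gas phase. The acetate on the carbon next to C9 goes with a barrier for the acetoxymethyl member of 16.6 kcal/mol in electronic energy above the reactant at its lowest located minimum at ωB97M-V/def2-TZVP//B3LYP-D3(BJ)/def2-SVP in the gas phase. The highest barrier in electronic energy above the reactant at its lowest located minimum at ωB97M-V/def2-TZVP//B3LYP-D3(BJ)/def2-SVP in the gas phase in the series is 20.7 kcal/mol, for the tert-butyl member.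

Does the reaction energy go along with the barrier here?

Among the twelve members, in every pair that differs in both, the lower barrier in electronic energy above the reactant at its lowest located minimum at ωB97M-V/def2-TZVP//B3LYP-D3(BJ)/def2-SVP in the gas phase goes with the lower reaction energy between the separate, relaxed molecules of the two sides; in seven further pairs the barrier differs though the reaction energy does not.

Now the lengths at the transition state, on the carbon-nitrogen bond away from the group. In rising order of the length of C2-N7 at the transition state: the tert-butoxycarbonyl member, 1.65 Å; the 3-cyanophenyl member, 1.71 Å, and the 4-bromophenyl member, 1.71 Å, and the 4-chlorophenyl member, 1.71 Å, and the 4-pyridyl member, 1.71 Å, and the 3-furyl member, 1.72 Å, and the 3-methoxyphenyl member, 1.73 Å, about the same; the acetoxymethyl member, 1.82 Å, and the cyclopropyl member, 1.83 Å, about the same; the methyl member, 1.87 Å, and the methoxymethyl member, 1.88 Å, about the same; the tert-butyl member, 1.97 Å.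

Does the C2-N7 distance at the transition state go along with the barrier?

Among the twelve members, in every pair that differs in both, the lower barrier in electronic energy above the reactant at its lowest located minimum at ωB97M-V/def2-TZVP//B3LYP-D3(BJ)/def2-SVP in the gas phase goes with the shorter C2-N7 distance at the transition state; in two further pairs the barrier differs though that distance does not.

Next come the bond orders. The bond orders are of Wiberg's kind, in the IAO basis, at B3LYP-D3(BJ)/def2-SVP. How far have the two breaking bonds moved at the transition state of each kind of member? The member with the carbonyl carbon on C9 comes up here: C9-N8 has made 48% of its change in bond order at the transition state of the tert-butoxycarbonyl member, and C2-N7 has made 24% of its change in bond order. The transition state of the tert-butoxycarbonyl member is early. Among the groups with a single-bonded carbon on C9, two cases read alike: C2-N7 and C9-N8 are about equally far along at the transition state of the methoxymethyl member, and at the transition state of the methyl member, C2-N7 and C9-N8 are about equally far along. The transition state of the methoxymethyl member is central. The tert-butyl member gets the same reading: C9-N8 has made 39% of its change in bond order at the transition state of the tert-butyl member, and C2-N7 has made 49% of its change in bond order. The transition state of the tert-butyl member is central.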